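`CO/[CH:9]=[CH:7]/[CH2:5][O:1][CH:4]=[CH2:2]`

C2-C9 forms, O1-C5 breaks: those are the two bonds to track here. In the same step C4-O1 rises to a double bond, C5-C7 rises to a double bond, C2-C4 drops to a single bond and C7-C9 drops to a single bond.

The reactant, for my own reference: `C=COC/C=C/OC`, with labels `CO/[CH:9]=[CH:7]/[CH2:5][O:1][CH:4]=[CH2:2]`. It is an open-chain ether with O1 in the middle. On one side of O1 sits a vinyl unit: C4 is bonded to O1 and double-bonded to the terminal methylene carbon C2. On the other side sits the methylene carbon C5, joined to C7, and C7 is double-bonded to C9, with that double bond drawn (E). C9 ends the chain and carries a methoxy group and one hydrogen. That methoxy group is the one substituent on the reacting atoms; everything else on them is hydrogen, two on C2, one on C4, two on C5, one on C7. Walk the chain C2, C4, O1, C5, C7, C9: six atoms in a row, and the new bond ties its two ends, so at the transition state they form a ring of six atoms, a chair.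

The product: `C=C[C@@H](CC=O)OC`, with labels `CO[C@H:9]([CH2:2][CH:4]=[O:1])[CH:7]=[CH2:5]`. It is an open-chain aldehyde. O1 is now the aldehyde oxygen on C4, C4 still has its hydrogen, and C2 is the methylene carbon between C4 and C9. C9 is now a saturated stereocentre, drawn as one enantiomer, bearing a hydrogen, the methoxy group, C2 and C7. The methoxy group stays on C9 the whole way. C7 and C5 make up a new vinyl group on C9, with C5 as its terminal methylene carbon.

This reaction's class has a card, which rests on 55 reactions of our own computing; each is, as drawn, a Claisen-type [3,3]-sigmatropic rearrangement of an allyl vinyl or allyl aryl ether, sulfide or amine, and has a path that joins its two ends; all of them are computed here along the path that passes through a chair-shaped saddle point, start from a 6-substituted allyl vinyl ether, and vary in the (E) group on the end carbon of the allyl part. Energies are electronic energies at ωB97M-V/def2-TZVP//B3LYP-D3(BJ)/def2-SVP in the gas phase; a barrier counts from the minimum at the reactant end of the path. On the card the middle eight tenths of the barriers run from 31.0 kcal/mol to 32.4 kcal/mol, around a median of 31.7 kcal/mol. With each member left out in turn, the median of the others misses its barrier by 0.4 kcal/mol on the mean and comes within two kcal/mol for 100% of them. This reaction's own estimate, made without it, is 31.7 kcal/mol. Calculated, the barrier is 32.2 kcal/mol. Among the card's barriers this one lies inside the span that holds eight of ten. The estimate missed by 0.5 kcal/mol, too low; that is about as large as the card's mean error of 0.4 kcal/mol. At the saddle point, C2-C9 measures 2.33 Å to 2.39 Å in eight of ten of the card's reactions, 2.37 Å by the card's estimate and 2.39 Å in the calculation; O1-C5 measures 1.92 Å to 2.02 Å in eight of ten of the card's reactions, 1.97 Å by the card's estimate and 2.05 Å in the calculation. Judged by how far the bond changes have come, the transition state is central.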